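Let us start with what stands on the board. One partner is `[CH:6]#[N+:2][O-:7]`, three atoms in a row: the carbon C6 with its one hydrogen, the nitrogen N2 with a formal positive charge, the oxygen O7 with a formal negative charge. The other partner is `O=C1CCC[C:1](Cl)=[CH:8]1`, a six-membered ring with a carbonyl group. Its ring double bond joins C8 and C1. C8 sits next to the carbonyl carbon and carries a hydrogen. C1 is one atom further from the carbonyl group and carries the chlorine.

The fork lies in which way round the three-atom partner is laid across C1-C8. On path 2 we draw the new bonds C6-C1 and O7-C8, which gives `O=C1CCC[C@:1]2(Cl)[CH:6]=[N:2][O:7][C@H:8]12`, where the chlorine-bearing carbon is joined to carbon. On path 1 we draw the new bonds C6-C8 and O7-C1, which gives `O=C1CCC[C@@:1]2(Cl)[O:7][N:2]=[CH:6][C@@H:8]12`, where the chlorine-bearing carbon is joined to oxygen. In both drawings a five-membered ring is fused onto the six-membered one, C1-C8 drops to a single bond, and C6-N2 drops from a triple to a double bond.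

What would one say from the structures alone? The forecaster reasoned that the small dipole would leave the choice to the polarisation of the two partners. It mistook C6 for the nucleophilic end of the dipole, which in a nitrile oxide is the oxygen, and so took O7 for the end with the weaker push. The forecaster thought that the carbonyl group would draw density from C1 through conjugation, and that C8 would be left comparatively rich. The chlorine was expected, probably mistakenly, to blunt this polarisation without reversing it; a chlorine on C1 more likely reinforces it. From its mistaken premise about the dipole, the forecaster argued that joining C6 to C1 and O7 to C8 would be the good pairing, and that the other pairing would go against the charge pattern of both partners. The forecaster expected that path 2 would have the lower barrier by a moderate margin.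

A word on conventions: unless something else is named, an energy here is an electronic energy at ωB97M-V/def2-TZVP on geometries from B3LYP-D3(BJ)/def2-SVP in the gas phase, and a barrier is counted from the separated molecules. Concerning the order of the two paths, the blind forecast that path 2 would have the lower barrier does not hold: the barrier in electronic energy above the separated molecules at ωB97M-V/def2-TZVP//B3LYP-D3(BJ)/def2-SVP in the gas phase on path 2, 19.2 kcal/mol, is higher than that on path 1, 13.4 kcal/mol. As to the size of the gap, the blind forecast of 2.0 kcal/mol for the gap by which path 2 would lie below the other, both barriers taken in electronic energy above the separated molecules at ωB97M-V/def2-TZVP//B3LYP-D3(BJ)/def2-SVP in the gas phase, came out 7.8 kcal/mol too large.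

Now we walk each path to its saddle point, where the reacting atoms form a ring of five atoms. The optimised structure of path 2 has C6-C1 at 2.10 Å and O7-C8 at 2.37 Å at the transition state of path 2. For path 1 we find C6-C8 at 2.13 Å and O7-C1 at 2.36 Å at the transition state of path 1. On the position along the way, the transition state is early in both paths.

Setting the two paths side by side, the barrier in electronic energy above the separated molecules at ωB97M-V/def2-TZVP//B3LYP-D3(BJ)/def2-SVP in the gas phase of path 2 lies 5.8 kcal/mol above that of path 1. In the calculation, path 1 is favoured over path 2, of the paths computed. We can look at the geometry's own level too, where the barrier in electronic energy above the separated molecules at B3LYP-D3(BJ)/def2-SVP in the gas phase on path 2, 14.1 kcal/mol, is higher than that on path 1, 9.5 kcal/mol. Beyond the saddle points lie the products, and there the reaction energy in electronic energy between the separate, relaxed molecules of the two sides at ωB97M-V/def2-TZVP//B3LYP-D3(BJ)/def2-SVP in the gas phase on path 1, -47.5 kcal/mol, is lower than that on path 2, -39.8 kcal/mol.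

What sets the two transition states apart? We turn to the charges, and by bond order is meant the Wiberg bond order in the IAO basis, by charge the IAO charge, at B3LYP-D3(BJ)/def2-SVP. For the carbon end of the dipole, the charge on C6 at the transition state of path 1, -0.11 e, and that at the transition state of path 2, -0.13 e, are about the same. For the oxygen end, the charge on O7 at the transition state of path 1, -0.32 e, is more negative than that at the transition state of path 2, -0.27 e. On the ring partner, path 1 shows C8 with a charge of -0.23 e at the transition state of path 1 and C1 with a charge of 0.05 e. Path 2 shows C8 with a charge of -0.18 e at the transition state of path 2 and C1 with a charge of 0.01 e. Which charge goes along with the barrier in this pair? In this pair the lower barrier in electronic energy above the separated molecules at ωB97M-V/def2-TZVP//B3LYP-D3(BJ)/def2-SVP in the gas phase goes with the more negative charge on O7 at the transition state.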